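The bonds to be made and broken can be read off the labelled atoms of the reaction as drawn: `CC(=O)N(C)[CH2:3][C:4](=O)[CH:9]=[N+:1]=[N-:6]>>CC(=O)N(C)[CH2:3][CH:9]=[C:4]=O.[N:1]#[N:6]`. The step drawn here, read from left to right, is a Wolff rearrangement. One bond forms, C3-C9, and two break, C3-C4 and C9-N1.

The reactant `CC(=O)N(C)[CH2:3][C:4](=O)[CH:9]=[N+:1]=[N-:6]` is a diazo ketone on a short chain. At one end stands an amide nitrogen that carries a methyl group and an acetyl group. This nitrogen is also bonded to the methylene carbon C3, which bears two hydrogens and is bonded to the carbonyl carbon C4. C4 holds its oxygen by a double bond and has C9 as its other carbon neighbour. C9 bears one hydrogen and is double-bonded to N1. N1 carries a formal positive charge, and the terminal nitrogen N6 carries a formal negative charge, with a double bond between the two as drawn.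

No bond to the amide nitrogen, the methyl group or the acetyl group changes, and C3 keeps its amide nitrogen and both hydrogens. C4 keeps its oxygen and C9 keeps its hydrogen. The reacting atoms are therefore C3, C4 and C9, with the two nitrogens N1 and N6 at the diazo end.

The products are the ketene `CC(=O)N(C)[CH2:3][CH:9]=[C:4]=O` and dinitrogen `[N:1]#[N:6]`. In the ketene, C4-C9 rises to a double bond, so C4 now has a double bond on each side, to C9 and to its oxygen, while C9 bears C3 and its hydrogen. In dinitrogen, N1-N6 rises to a triple bond, and neither nitrogen carries a formal charge.

Geometries from B3LYP-D3(BJ)/def2-SVP; on them electronic energies in the gas phase, barriers from the reactant at its lowest located minimum. 44.8 kcal/mol at B3LYP-D3(BJ)/def2-SVP, 40.1 kcal/mol at B3LYP-D3(BJ)/def2-TZVP: this step's barrier moves by -4.7 kcal/mol between the two. The class's own record, 97 steps computed alike: a median move of -5.7 kcal/mol, eight of ten from -6.3 kcal/mol to -4.9 kcal/mol: this step lies over the upper end of that span. What to allow for on a next step of this class computed alike: 0.8 kcal/mol around the barrier at B3LYP-D3(BJ)/def2-SVP with the class's median added, as in eight of ten or more of these steps. For this step the sum is 39.1 kcal/mol and the barrier at B3LYP-D3(BJ)/def2-TZVP 40.1 kcal/mol: 1.0 kcal/mol apart, outside the allowance.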